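`C[C:6]1(O)C[O:8][CH2:9]1>>C[C@@H:6](O)C[O+:8]=[CH-:9]` Among the atoms of the four-membered ring, does the charge of a ring methylene carbon next to the oxygen change the most on the way to the transition state?

The reactant `C[C:6]1(O)C[O:8][CH2:9]1` is an oxetane whose ring carbon opposite the oxygen bears a methyl and a hydroxyl group. The product `C[C@@H:6](O)C[O+:8]=[CH-:9]` is an open chain. As drawn, C6-H9 forms, while C9-H9 breaks and C6-C9 breaks.

Reactant end of the path, transition state, product end: in that order, the named atoms' IAO charges, at B3LYP-D3(BJ)/def2-SVP, in e: O8 -0.42, -0.34, -0.19; C9 -0.05, -0.22, -0.12; H9 0.12, 0.14, 0.11; C6 0.22, 0.22, 0.12. C9 is the ring methylene carbon that stands between the ring oxygen and the carbon with the hydroxyl group, and among the named atoms C9 has become more negative by 0.17 e on the way to the transition state, more than any other.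

The Wiberg bond orders (IAO basis, at B3LYP-D3(BJ)/def2-SVP) of the bonds that change, again at the reactant end of the path, the transition state and the product end: C6-H9 0.00, 0.40, 0.93; C9-H9 0.95, 0.52, 0.00; C6-C9 0.96, 0.40, 0.02; C9-O8 0.96, 1.06, 1.55. C6-C9 is a ring bond of the oxetane and C6-H9 joins the migrating hydrogen to the carbon that holds the methyl and hydroxyl groups; at the transition state C6-C9, which breaks, has gone through 59% of its change in bond order, the most among the bonds that form or break, and C6-H9, which forms, through 43%, the least. The synchronicity at the transition state is 0.90: it is counted only over the bonds that form or break (C6-H9, C9-H9 and C6-C9), not over those that only change their order, and 1 would mean that all of them have gone through the same share of their change in bond order. In the mode that belongs to the single imaginary frequency of 877i cm-1 at the transition state, C6-H9 has the largest share of the stretching of the three forming and breaking bonds: 68%. The Wiberg orders of an atom's own changing bonds, summed at the reactant end of the path, then at the transition state, then at the product end: C9 (C9-H9, C6-C9 and C9-O8): 2.87, 1.98, 1.57, with a value at the transition state that is neither its lowest nor its highest by as much as 0.10. For this opening of the oxetane ring with its hydrogen transfer, the calculation gives a barrier in electronic energy above the minimum at the reactant end of the path at ωB97M-V/def2-TZVP//B3LYP-D3(BJ)/def2-SVP in the gas phase that comes to 82.0 kcal/mol.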